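Student: For the step `CCC[C:1]#[N+:3][S-:7].c1csc([CH:2]=[CH2:5])c1>>CCC[C:1]1=[N:3][S:7][C@H:2](c2cccs2)[CH2:5]1`, how high is the barrier, and how far does that number differ from one level of theory to another?

Tutor: Two bonds have to be made, C1-C5 and S7-C2, and no bond breaks outright. C1-N3 drops to a double bond, and C5-C2 drops to a single bond. Read the left side atom by atom. C1 carries the propyl chain and is triple-bonded to N3, which has a formal plus charge, and S7 on N3 has a formal minus charge. In the other molecule, C2 bears the thiophene ring and C5 is the methylene end. On the right, C1, N3, S7, C2 and C5 make up a five-membered ring, and the formal charges are gone.

As drawn, from left to right, this step is a 1,3-dipolar cycloaddition of a nitrile sulfide to an alkene.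

The saddle point and the minima on both sides were optimised at B3LYP-D3(BJ)/def2-SVP. Every other level you will meet here is a single point on those optimised structures. That leaves three open questions. How high does the saddle point stand above the starting molecules? Does the answer depend on where the count begins? What does each of the other levels put in its place?

The level is B3LYP-D3(BJ)/def2-SVP in the gas phase and the energies are given in electronic energy, unless something else is named; a barrier is counted from the separated molecules. The step has a barrier in electronic energy above the separated molecules at B3LYP-D3(BJ)/def2-SVP in the gas phase that comes to 1.3 kcal/mol. There is a second starting point, where the two partners have already met, and from there the step has a barrier in electronic energy above the complex of the two partners at B3LYP-D3(BJ)/def2-SVP in the gas phase that comes to 12.8 kcal/mol. Counted from the complex of the two partners the barrier in electronic energy at B3LYP-D3(BJ)/def2-SVP in the gas phase is 11.5 kcal/mol higher than counted from the separated molecules. Keep basis-set superposition in mind: with a double-zeta basis, partners that sit close use each other's basis functions, so the complex and the saddle point both come out a few kcal/mol too low relative to the separated molecules.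

And the barrier at each of the other levels? The calculation arrives at a barrier in electronic energy above the separated molecules at M06-2X/def2-TZVP//B3LYP-D3(BJ)/def2-SVP in the gas phase that comes to 9.0 kcal/mol. Next comes a barrier in electronic energy above the separated molecules at ωB97X-D/6-311+G(d,p)//B3LYP-D3(BJ)/def2-SVP in the gas phase that comes to 8.2 kcal/mol.

What about the energy of the whole step, from the starting molecules to the closed ring? Here the calculation has a -41.3 kcal/mol reaction energy in electronic energy between the separate, relaxed molecules of the two sides at B3LYP-D3(BJ)/def2-SVP in the gas phase. Then comes a -41.7 kcal/mol reaction energy in electronic energy between the separate, relaxed molecules of the two sides at M06-2X/def2-TZVP//B3LYP-D3(BJ)/def2-SVP in the gas phase. Next comes a -45.1 kcal/mol reaction energy in electronic energy between the separate, relaxed molecules of the two sides at ωB97X-D/6-311+G(d,p)//B3LYP-D3(BJ)/def2-SVP in the gas phase.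

That leaves your second question, the difference in the barrier from level to level, taken in the same order. Going from B3LYP-D3(BJ)/def2-SVP to M06-2X/def2-TZVP//B3LYP-D3(BJ)/def2-SVP, in electronic energy in the gas phase, raises the barrier, counted from the separated molecules, by 7.7 kcal/mol. Next, going from B3LYP-D3(BJ)/def2-SVP to ωB97X-D/6-311+G(d,p)//B3LYP-D3(BJ)/def2-SVP, in electronic energy in the gas phase, raises the barrier, counted from the separated molecules, by 6.9 kcal/mol.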